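`C[C:6](=O)[O:3]/[C:9](C)=[C:1](/Br)[C:7](C(F)(F)F)=[O:8]`

You asked how the barrier of this acetyl shift changes when the group on C1 is swapped.

Start with the drawn bromo member, `C[C:6](=O)[O:3]/[C:9](C)=[C:1](/Br)[C:7](C(F)(F)F)=[O:8]`. O3 carries the acetyl group, whose carbonyl carbon is C6, and O3 is joined to C9. C9 also bears a methyl group and is double-bonded to C1. C1 is joined to C7, which bears the trifluoromethyl group and is double-bonded to O8. C1 therefore stands in the middle of the chain O3, C9, C1, C7, O8, and it bears the group that varies.

All four members run the same step, written for the bromo member as `C[C:6](=O)[O:3]/[C:9](C)=[C:1](/Br)[C:7](C(F)(F)F)=[O:8]>>C[C:6](=O)[O:8]/[C:7](C(F)(F)F)=[C:1](/Br)[C:9](C)=[O:3]`. O8-C6 forms and O3-C6 breaks. In the same step C7-C1 rises to a double bond and C9-O3 rises to a double bond, while O8-C7 drops to a single bond and C1-C9 drops to a single bond.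

Beside the bromo member stand the nitro member, `C[C:6](=O)[O:3]/[C:9](C)=[C:1](\[C:7](=[O:8])C(F)(F)F)[N+](=O)[O-]`, the formyl member, `C[C:6](=O)[O:3]/[C:9](C)=[C:1](/C=O)[C:7](=[O:8])C(F)(F)F`, and the fluoro member, `C[C:6](=O)[O:3]/[C:9](C)=[C:1](/F)[C:7](=[O:8])C(F)(F)F`. The group on C1 is bonded to none of O3, O8 and C6. Bromo and fluoro are single halogen atoms. Nitro is attached through nitrogen and formyl through carbon, and each of these two brings oxygen of its own.

The forecaster pictured the acetyl group as cation-like at the transition state, with the chain from O3 to O8 as an anion. The forecaster reasoned that a group stabilising negative charge on C1 should lower the barrier and that a group pushing electrons into the chain should raise it. The forecaster expected that nitro would give the lowest barrier, because it should accept charge by induction and by conjugation. Formyl should come next as a weaker conjugating acceptor. The forecaster thought that the two halogens would withdraw only by induction and would also donate into the chain. Fluoro should still help somewhat, while bromo should help least and would carry the highest barrier.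

Now for the energies. Barriers are counted from the reactant at its lowest located minimum; unless something else is named they are given in electronic energy, in the gas phase, at ωB97M-V/def2-TZVP//B3LYP-D3(BJ)/def2-SVP.

Next, the barrier heights. The blind forecast that the barriers would rise in the order the nitro member, the formyl member, the fluoro member and the bromo member does not hold: in rising order of the barrier in electronic energy above the reactant at its lowest located minimum at ωB97M-V/def2-TZVP//B3LYP-D3(BJ)/def2-SVP in the gas phase: the formyl member, 11.6 kcal/mol; the bromo member, 14.9 kcal/mol, and the nitro member, 14.9 kcal/mol, about the same; the fluoro member, 18.3 kcal/mol. Between the members the calculation finds a range of 6.7 kcal/mol between the lowest and the highest value of the barrier in electronic energy above the reactant at its lowest located minimum at ωB97M-V/def2-TZVP//B3LYP-D3(BJ)/def2-SVP in the gas phase in the series.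

Which other quantity moves from member to member? Take the reaction energy. Moving the acetyl group across the chain comes with a reaction energy of -0.3 kcal/mol in electronic energy between the separate, relaxed molecules of the two sides at ωB97M-V/def2-TZVP//B3LYP-D3(BJ)/def2-SVP in the gas phase for the bromo member. The next case carries a reaction energy of 1.7 kcal/mol in electronic energy between the separate, relaxed molecules of the two sides at ωB97M-V/def2-TZVP//B3LYP-D3(BJ)/def2-SVP in the gas phase for the nitro member. Beside that stands a reaction energy of 0.8 kcal/mol in electronic energy between the separate, relaxed molecules of the two sides at ωB97M-V/def2-TZVP//B3LYP-D3(BJ)/def2-SVP in the gas phase for the formyl member. Finally there is a reaction energy of -0.2 kcal/mol in electronic energy between the separate, relaxed molecules of the two sides at ωB97M-V/def2-TZVP//B3LYP-D3(BJ)/def2-SVP in the gas phase for the fluoro member.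

Now look at the transition state itself. Bond orders are Wiberg bond orders in the IAO basis, at B3LYP-D3(BJ)/def2-SVP. The transition state is central in all four members. On average the two forming and breaking bonds stand at 51% of their change in bond order at the transition state of the bromo member, and on average the two forming and breaking bonds stand at 52% of their change in bond order at the transition state of the nitro member. On average the two forming and breaking bonds stand at 50% of their change in bond order at the transition state of the formyl member, and on average the two forming and breaking bonds stand at 50% of their change in bond order at the transition state of the fluoro member.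

How evenly do the bonds change? The optimised structures give a synchronicity of 0.87 at the transition state of the bromo member and a synchronicity of 0.85 at the transition state of the nitro member. Alongside these stand a synchronicity of 0.89 at the transition state of the formyl member and a synchronicity of 0.85 at the transition state of the fluoro member.

Then come the two distances around C6. O8-C6 at the transition state of the bromo member, 1.78 Å, and O3-C6, 1.79 Å, are about the same. O8-C6 at the transition state of the formyl member, 1.77 Å, is shorter than O3-C6, 1.81 Å. O8-C6 at the transition state of the fluoro member, 1.81 Å, and O3-C6, 1.81 Å, are about the same. O8-C6 at the transition state of the nitro member, 1.79 Å, is shorter than O3-C6, 1.83 Å. At the transition state of the nitro member, O3-C6 is further along than O8-C6.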